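Look at these two drawings: `C[n:4]1[cH:11][cH:1]c([NH2:12])[cH:8]1>>C[N:4]=[CH:11][CH:1]=C1[CH-:8][NH2+:12]1` and `N=C1O[CH2:10][CH2:9][O:7]1>>[H]/N=C(\O[CH3:10])[O+:7]=[CH-:9]`. Call them the first reaction and the second reaction, in the order in which they stand. You see one molecule on the left of each arrow and one on the right, and in both the molecule on the left is a five-membered ring. The two share no atom, so each gets its own account.

Start with the first reaction. What goes in is `C[n:4]1[cH:11][cH:1]c([NH2:12])[cH:8]1`, a pyrrole. Its five-membered ring runs from the nitrogen N4 to C11, on to C1, on to a carbon that has no label, on to C8 and back to N4. N4 carries a methyl group. The unlabelled ring carbon lies between C1 and C8 and carries an amino group, whose nitrogen is N12. C11, C1 and C8 each hold one hydrogen. Count the bonds to hydrogen while you are here: three in the methyl group, three on the ring carbons, two on N12, eight altogether.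

Now the changes. N4-C8 breaks, and with it the five-membered ring is open. N12-C8 forms, and a three-membered ring closes from N12, C8 and the carbon that bore the amino group. N4-C11 gains double-bond character, and the product is drawn with an imine there, the methyl group still on N4. C11-C1 drops to a single bond. C1 is then drawn with a double bond to the unlabelled carbon, which now belongs to the three-membered ring. What is new at the end? In `C[N:4]=[CH:11][CH:1]=C1[CH-:8][NH2+:12]1` you find a chain from the methyl group through N4, C11 and C1 that ends at a three-membered ring, with a formal negative charge on C8 and a formal positive charge on N12. N12 still has both its hydrogens, C8 still has its one, and each of the eight hydrogens sits on the atom that held it in the pyrrole.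

The level is ωB97M-V/def2-TZVP on geometries from B3LYP-D3(BJ)/def2-SVP in the gas phase throughout; each barrier is counted from the minimum at the reactant end of the path. A frequency calculation at B3LYP-D3(BJ)/def2-SVP gives the zero-point and thermal terms; the temperature is 298.15 K. The barrier of the first reaction, kind by kind, in kcal/mol: 96.5 (electronic energy), 92.8 (with zero-point energy), 93.0 (enthalpy), 92.8 (free energy, harmonic, 1 atm), 92.6 (free energy, low modes after Grimme, 1 M).

Turn to the second reaction. What goes in is `N=C1O[CH2:10][CH2:9][O:7]1`, again a five-membered ring, but built differently. One ring carbon, unlabelled, bears an imino group outside the ring: a nitrogen with one hydrogen, doubly bonded to that carbon. The same carbon is flanked by two ring oxygens, one unlabelled and one O7. The unlabelled oxygen is bonded to C10, O7 is bonded to C9, and C9 and C10 are bonded to each other, which completes the ring. C9 and C10 are methylene groups, and one of the two hydrogens on C9 will be called H9. Count the bonds to hydrogen here too: two on C10, two on C9, one on the imino nitrogen, five altogether.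

One bond forms here and two break. C9-C10 breaks, and the ring is open. C9-H9 breaks and C10-H9 forms; H9 moves from one carbon to the neighbouring one. O7-C9 rises to a double bond. In `[H]/N=C(\O[CH3:10])[O+:7]=[CH-:9]` C10 has become the methyl carbon of a methoxy group on the unlabelled oxygen. C9 holds a single hydrogen, a formal negative charge and a double bond to O7, which bears a formal positive charge. The imino group stands where it stood.

The second reaction's barrier in kcal/mol: electronic energy 96.0; with zero-point energy 91.0; enthalpy 91.2; free energy (harmonic, 1 atm) 90.6; free energy (low modes after Grimme, 1 M) 90.8. A move of the standard state from 1 atm to 1 M changes neither free-energy barrier: one species goes in and one saddle point comes out in each reaction. Apart from the standard state, the last step moves the first reaction's barrier by about -0.1 and the second's by about +0.2 kcal/mol: the low modes' treatment after Grimme.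

Now put the drawings next to each other. Both molecules open a five-membered ring, and both products are drawn with a negative carbon bonded to a positive heteroatom. There the likeness ends. The pyrrole ring opens at a bond between nitrogen and carbon, the dioxolane ring at a bond between two carbons. The pyrrole's product has a new three-membered ring, while the dioxolane's product is an open chain. One molecule bears a methyl and an amino group, the other an imino group between two oxygens. Reading the two lists of changing bonds against each other, in the second reaction a hydrogen is among the atoms whose bonds form or break, in the first reaction none is; both start from one molecule and end as one.

For the ring opening of the aminopyrrole, where carbon and nitrogen atoms trade partners, the first reaction's zero-point step, -3.7 kcal/mol, lies below the first tenth of the 5,257 reactions from one molecule with no hydrogen among the atoms whose bonds form or break: median -1.9, first and last tenth -3.3 and -0.8 kcal/mol. With the dioxolane, where H9 leaves C9 and ends on C10, the second reaction's zero-point step, -5.0 kcal/mol, lies between the first and the last tenth of the 830 reactions from one molecule, where a hydrogen goes from carbon to carbon: median -3.7, first and last tenth -5.2 and -2.7 kcal/mol. Set the pyrrole and the dioxolane next to each other, and adding zero-point energy moves the second reaction's barrier by -5.0 and the first reaction's by -3.7 kcal/mol: the second reaction's step is the lower by 1.3 kcal/mol. Count the bonds to hydrogen off the drawings once again, eight and five, and keep an eye on C9-H9, which breaks: above 2,500 cm-1 the first reaction has eight modes in the reactant and eight at the saddle point, the second five and four; in both the first count equals the number of bonds to hydrogen atoms; C9-H9, the one bond to hydrogen that breaks in the second reaction, stands beside one such mode that is missing at its saddle point; the first reaction has no bond to hydrogen that breaks and keeps every such mode. What do the bonds to hydrogen contribute in each molecule? In the calculation, of the two zero-point steps the modes above 2,500 cm-1 give -0.9 in the first reaction and -4.6 kcal/mol in the second, 3.7 kcal/mol apart, the lower in the second reaction; all other modes together give -2.8 in the first and -0.4 kcal/mol in the second. Our pair puts a reshuffle of carbon and nitrogen atoms beside a hydrogen shift, and, as in 79 of 100 pairs of this kind, the reaction with a hydrogen among the atoms whose bonds form or break has the lower zero-point step. The modes above 2,500 cm-1 are the stretches of the bonds to hydrogen; in the second reaction the hydrogen whose bond breaks has no such stretch at the saddle point, and that stretch's zero-point energy comes off the barrier. Back to the two ring openings as wholes: the two barriers, within 1.0 kcal/mol of each other in electronic energy, lie 1.8 kcal/mol apart in free energy (low modes after Grimme, 1 M), the first reaction's the higher.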